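`C[Si](C)(C)[C@H:3]([CH:2]=[CH2:5])[CH2:1][C:8](F)=[CH2:6]`

The two bonds to watch are C5-C6, which has to be made, and C3-C1, which has to be broken, in `C[Si](C)(C)[C@H:3]([CH:2]=[CH2:5])[CH2:1][C:8](F)=[CH2:6]>>C[Si](C)(C)/[CH:3]=[CH:2]/[CH2:5][CH2:6][C:8](F)=[CH2:1]`. Read the drawing with me. What else changes? C2-C3 rises to a double bond and C1-C8 rises to a double bond, while C5-C2 drops to a single bond and C8-C6 drops to a single bond. The trimethylsilyl group stays on C3 and the fluorine stays on C8. As drawn, from left to right, this step is a Cope rearrangement. At the transition state the reacting atoms form a ring of six atoms, a chair.

How high is the barrier of this step? And when you quote it, which kind of energy do you mean, and from which starting point do you count? Let us fix the convention: unless something else is named, an energy here is an electronic energy at ωB97M-V/def2-TZVP on geometries from B3LYP-D3(BJ)/def2-SVP in the gas phase and a barrier is counted from the reactant at its lowest located minimum. What does the saddle point cost in those terms? The calculation gives a barrier of 36.9 kcal/mol above the reactant at its lowest located minimum, in electronic energy at ωB97M-V/def2-TZVP//B3LYP-D3(BJ)/def2-SVP in the gas phase.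

Now go from one kind of energy to the next. Zero-point energy comes first, and with it the step has a barrier of 35.7 kcal/mol above the reactant at its lowest located minimum, in electronic energy with zero-point energy at ωB97M-V/def2-TZVP//B3LYP-D3(BJ)/def2-SVP in the gas phase. Enthalpy comes next, with a barrier of 35.3 kcal/mol above the reactant at its lowest located minimum, in enthalpy at ωB97M-V/def2-TZVP//B3LYP-D3(BJ)/def2-SVP in the gas phase. What about free energy? Here the step has a barrier of 36.2 kcal/mol above the reactant at its lowest located minimum, in free energy (harmonic, 1 atm) at ωB97M-V/def2-TZVP//B3LYP-D3(BJ)/def2-SVP in the gas phase. And the low modes? Their treatment brings a barrier of 36.1 kcal/mol above the reactant at its lowest located minimum, in free energy (low modes after Grimme, 1 atm) at ωB97M-V/def2-TZVP//B3LYP-D3(BJ)/def2-SVP in the gas phase.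

One choice remains, the standard state. For dissolved molecules, the standard state of a free energy is the fixed reference concentration to which that free energy refers. Taken at that concentration, the harmonic treatment gives a barrier of 36.2 kcal/mol above the reactant at its lowest located minimum, in free energy (harmonic, 1 M) at ωB97M-V/def2-TZVP//B3LYP-D3(BJ)/def2-SVP in the gas phase. The treatment of the low modes, taken the same way, gives a barrier of 36.1 kcal/mol above the reactant at its lowest located minimum, in free energy (low modes after Grimme, 1 M) at ωB97M-V/def2-TZVP//B3LYP-D3(BJ)/def2-SVP in the gas phase.

From where have you been counting all this? Every barrier so far starts from the reactant at its lowest located minimum. The minimum at the reactant end of the path is a starting point of its own, and from it you read a barrier of 37.3 kcal/mol above the minimum at the reactant end of the path, in electronic energy at ωB97M-V/def2-TZVP//B3LYP-D3(BJ)/def2-SVP in the gas phase.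

Where does the step lead? The calculation reports a -1.7 kcal/mol reaction energy between the minima at the two ends of the path, in electronic energy at B3LYP-D3(BJ)/def2-SVP in the gas phase. The step also has a -1.7 kcal/mol reaction energy between the minima at the two ends of the path, in electronic energy at ωB97M-V/def2-TZVP//B3LYP-D3(BJ)/def2-SVP in the gas phase.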